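Study notes on `C[C:6](=O)[CH2:9]/[N:5]=[CH:4]/C>>C[C:6](=O)[N:5]1[CH:4](C)[CH2:9]1`, reading the groups off the drawing: the reactant is an open-chain imine that also holds a ketone. C6 is the ketone carbon, bearing its oxygen and a methyl group, and its remaining bond runs to C9. C9 is a methylene carbon between C6 and N5. N5 is the imine nitrogen, double-bonded to C4, and C4 carries one hydrogen and a methyl group. Sorted by what happens to the bonds, this step stands with steps that start from one molecule, from a public data set, recomputed alike, in which likewise a carbon-carbon bond forms, a carbon-nitrogen bond forms, a carbon-carbon bond breaks and a carbon-nitrogen double bond becomes a single bond. Of a structure only the changing bonds, and which of them have an atom in common, decide on membership; 10 non-hydrogen atoms is the largest member's size. Now the changes, by label. C9-C6 breaks, which takes the acetyl unit, C6 with its oxygen and methyl group, off C9. C6-N5 forms, so that unit ends up on nitrogen. C9-C4 forms as a new bond between the methylene carbon and the imine carbon, and C4-N5 drops to a single bond. At the transition state of this step the reacting atoms form a ring of four atoms. The product, `C[C:6](=O)[N:5]1[CH2:9][CH:4]1C`, is an aziridine with a new ring of three atoms, N5, C4 and C9. N5 now bears the acetyl group as an amide, C4 bears a methyl group and a hydrogen, and C9 bears two hydrogens. Both barriers are electronic energies in the gas phase, counted from the minimum at the reactant end of the path, on geometries from B3LYP-D3(BJ)/def2-SVP. The barrier of this step: 83.3 kcal/mol at B3LYP/def2-SVP; 82.6 kcal/mol at B3LYP-D3(BJ)/def2-SVP; the move, -0.7 kcal/mol. The class's own record, 101 steps computed alike: a median move of -0.6 kcal/mol, eight of ten from -1.7 kcal/mol to 0.0 kcal/mol: this step lies inside that span. Here the allowance outweighs the class's median move, -0.6 kcal/mol; for a next step of this class computed alike, add the class's median to its barrier at B3LYP/def2-SVP and allow 1.1 kcal/mol either way for the barrier at B3LYP-D3(BJ)/def2-SVP: it held in eight of ten or more of these steps. Taken as it is, this step's barrier at B3LYP/def2-SVP misses the one at B3LYP-D3(BJ)/def2-SVP by 0.7 kcal/mol; with the median added the sum reads 82.7 kcal/mol and misses by 0.1 kcal/mol: within the allowance. This step is one of the 101 steps counted.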